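On the left of `C[Si:8](C)(C)[C@H:7]1[CH:1]=[CH:5][CH:9]=[C:3]1c1ccoc1>>C[Si:8](C)(C)[C@@:3]1(c2ccoc2)[CH:7]=[CH:1][CH:5]=[CH:9]1` a trimethylsilyl group sits on C7 and a furan ring sits on the neighbouring ring carbon, C3. As drawn, from left to right, this step is a [1,5]-sigmatropic shift of a silyl group around a cyclopentadiene ring.

The reactant, `C[Si:8](C)(C)[C@H:7]1[CH:1]=[CH:5][CH:9]=[C:3]1c1ccoc1`, has a cyclopentadiene ring of five carbons, running C7, C1, C5, C9, C3 and back to C7. C7 is its one saturated ring atom: it bears the silicon, Si8, and one hydrogen, and it is drawn with a defined configuration. The two ring double bonds are C5-C1 and C3-C9, so C3 is a doubly bonded carbon that bears the furan ring and no hydrogen. C1, C5 and C9 bear one hydrogen each. Si8 carries three methyl groups besides its bond to the ring. The furan ring is attached through a carbon one atom removed from its oxygen, and it bears no other substituent.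

The silicon has to leave C7 for C3, its direct ring neighbour: Si8-C7 breaks and Si8-C3 forms. Around the ring, C3-C9 drops to a single bond, C5-C1 drops to a single bond, C7-C1 rises to a double bond, and C9-C5 rises to a double bond. The ring hydrogens, the methyl groups and the furan ring stay where they were. The product, `C[Si:8](C)(C)[C@@:3]1(c2ccoc2)[CH:7]=[CH:1][CH:5]=[CH:9]1`, has a new cyclopentadiene pattern: C3 is now the saturated ring atom and bears both the silicon and the furan ring, and C7 is a doubly bonded carbon that keeps its hydrogen.

Counted from the reactant at its lowest located minimum: electronic energies, gas phase, geometries from B3LYP-D3(BJ)/def2-SVP throughout. At M06-2X/def2-TZVP this step's barrier is 15.0 kcal/mol, at ωB97M-V/def2-TZVP 15.8 kcal/mol: a move by +0.8 kcal/mol. Eight of ten of the 212 steps of its class computed alike show a move between +0.7 kcal/mol and +1.1 kcal/mol, with a median of +1.0 kcal/mol: this step lies inside that span. The barrier at M06-2X/def2-TZVP with the class's median added came within 0.3 kcal/mol of the barrier at ωB97M-V/def2-TZVP in eight of ten or more of these steps: allow for as much on a next step of the class. On this step itself 15.0 kcal/mol with the median added gives 16.0 kcal/mol, 0.2 kcal/mol from the 15.8 kcal/mol at ωB97M-V/def2-TZVP: within that allowance.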